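`CO[C:7]([C:3](C)=[CH2:4])=[CH2:5].FC(F)[CH:2]=[O:6]`

In every member a methyl group sits on C3 and a varying group sits on C7 of a diene chain of four carbons, C5, C7, C3 and C4, whose two ends, C5 and C4, are plain methylene ends. C5 is bonded to C7, and C4 is bonded to C3. The partner in all four members is the aldehyde `[O:6]=[CH:2]C(F)F`, whose carbonyl carbon C2 bears a difluoromethyl group and a hydrogen, and whose carbonyl oxygen is O6. The methoxy member, as drawn, is `CO[C:7]([C:3](C)=[CH2:4])=[CH2:5].FC(F)[CH:2]=[O:6]>>CO[C:7]1=[C:3](C)[CH2:4][O:6][C@@H:2](C(F)F)[CH2:5]1`. Two bonds form, C5-C2 and C4-O6, and the reacting atoms form a ring of six atoms at the transition state. In the drawn product, C2-O6 drops to a single bond, C5-C7 and C3-C4 drop to single bonds, and C7-C3 rises to a double bond. The product is a six-membered ring that holds one oxygen.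

The members differ only in the group on C7, and the atom bonded to C7 sorts them into three sets. In the methoxy member, `[CH2:4]=[C:3](C)[C:7](=[CH2:5])OC`, that atom is an oxygen. In the fluoro member, `[CH2:4]=[C:3](C)[C:7](=[CH2:5])F`, and the chloro member, `[CH2:4]=[C:3](C)[C:7](=[CH2:5])Cl`, it is a halogen. In the methoxycarbonyl member, `[CH2:4]=[C:3](C)[C:7](=[CH2:5])C(=O)OC`, it is a carbon, the carbonyl carbon of that group. C7 is bonded to C5, so the varying group stands on the carbon next to one end of the new bond C5-C2, whereas C3 lies between C7 and C4.

The forecaster reasoned that the difluoromethyl group would make the aldehyde distinctly electron-poor. It reasoned that the barrier would depend mainly on how nucleophilic C5 was, since C5 would attack the electrophilic carbon C2. It thought that a methoxy group on C7 would push electron density straight onto C5 and would give the lowest barrier. Chlorine and fluorine were expected to withdraw inductively and to donate into the adjacent terminus. The forecaster thought that chlorine would leave the diene more electron-rich than fluorine, so the chloro member should come in below the fluoro member. Both halogen members were expected to stay behind the methoxy member. The methoxycarbonyl group was expected to pull density out of the diene and to make C5 less nucleophilic. Its barrier should be the highest of the four.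

For the computed energies, unless something else is named, barriers are counted from the separated molecules and given in electronic energy, in the gas phase, at ωB97M-V/def2-TZVP//B3LYP-D3(BJ)/def2-SVP. The blind forecast that the barriers would rise in the order the methoxy member, the chloro member, the fluoro member and the methoxycarbonyl member holds as far as the calculation tells them apart: in rising order of the barrier in electronic energy above the separated molecules at ωB97M-V/def2-TZVP//B3LYP-D3(BJ)/def2-SVP in the gas phase: the methoxy member, 15.8 kcal/mol; the chloro member, 18.6 kcal/mol, and the fluoro member, 18.8 kcal/mol, and the methoxycarbonyl member, 18.9 kcal/mol, about the same. Across the four members the calculation gives a range of 3.1 kcal/mol between the lowest and the highest value of the barrier in electronic energy above the separated molecules at ωB97M-V/def2-TZVP//B3LYP-D3(BJ)/def2-SVP in the gas phase in the series.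

Now the reaction energies of the same four members. In rising order of the reaction energy in electronic energy between the separate, relaxed molecules of the two sides at ωB97M-V/def2-TZVP//B3LYP-D3(BJ)/def2-SVP in the gas phase: the methoxycarbonyl member, -38.8 kcal/mol; the chloro member, -36.1 kcal/mol; the fluoro member, -34.1 kcal/mol; the methoxy member, -31.3 kcal/mol.

How far has the reaction come at the saddle point? By bond order is meant the Wiberg bond order in the IAO basis, by charge the IAO charge, at B3LYP-D3(BJ)/def2-SVP. Along the path, the transition state is early in all four members. On average the two forming bonds stand at 39% of their change in bond order at the transition state of the methoxy member, and on average the two forming bonds stand at 39% of their change in bond order at the transition state of the fluoro member. In the same way, on average the two forming bonds stand at 38% of their change in bond order at the transition state of the chloro member, and on average the two forming bonds stand at 38% of their change in bond order at the transition state of the methoxycarbonyl member.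

The next quantity is a distance, that of the closing carbon-oxygen bond. Here, in rising order of the length of C4-O6 at the transition state: the fluoro member, 2.12 Å, and the methoxycarbonyl member, 2.12 Å, and the chloro member, 2.13 Å, about the same; the methoxy member, 2.30 Å. How evenly the two new bonds change is a separate question, and the synchronicity answers it: in rising order of the synchronicity at the transition state: the methoxy member, 0.57; the chloro member, 0.78, and the fluoro member, 0.78, and the methoxycarbonyl member, 0.83, about the same. For the pair of new bonds in the methoxy member, at the transition state of the methoxy member, C4-O6 is less advanced than C5-C2. Among the halogen members, C5-C2 is further along than C4-O6 at the transition state of the chloro member, and C5-C2 is further along than C4-O6 at the transition state of the fluoro member.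

The last comparison concerns the charges on the four atoms that enter the new bonds, beginning with the diene end that meets the carbonyl carbon. There, in rising order of the charge on C5 at the transition state: the methoxy member, -0.35 e, and the fluoro member, -0.34 e, about the same; the chloro member, -0.31 e; the methoxycarbonyl member, -0.28 e. The carbonyl carbon C2 itself carries 0.14 e on C2 at the transition state of the methoxy member and 0.12 e on C2 at the transition state of the fluoro member, and in the remaining two members it carries 0.12 e on C2 at the transition state of the chloro member and 0.12 e on C2 at the transition state of the methoxycarbonyl member. The other diene end, C4, has -0.16 e on C4 at the transition state of the methoxy member and -0.14 e on C4 at the transition state of the fluoro member, alongside -0.14 e on C4 at the transition state of the chloro member and -0.14 e on C4 at the transition state of the methoxycarbonyl member. The carbonyl oxygen carries -0.52 e on O6 at the transition state of the methoxy member and -0.46 e on O6 at the transition state of the fluoro member. In the remaining two members the same atom carries -0.45 e on O6 at the transition state of the chloro member and -0.43 e on O6 at the transition state of the methoxycarbonyl member.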